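Every bond stays in place on both sides of this step, every ring keeps its atoms, and the stereocentre keeps its hand, and that is where the answer to your question of what moves here begins.

Here is the molecule, drawn once for start and end alike: `S1(=O)(CC[C:5](CC1)([C:2](=[O:3])[N:6]1[CH2:4]C[C@@](c2ccc(C(C(F)(F)F)(C(F)(F)F)F)cc2)([CH2:1]1)S(c1ccc(F)cc1)(=O)=O)F)=O`

Look at the carbonyl carbon C2, which is bonded to O3, to C5 and to N6. What happens here is a rotation about the bond from carbon to nitrogen of a tertiary amide. C5 belongs to a thiane ring with a sulfone at the opposite sulfur, and it carries a fluorine atom, and that whole ring rides on the carbon side of the moving bond. N6 belongs to a pyrrolidine ring, with C1 and C4 as its ring neighbours. C1 is bonded to the quaternary ring carbon, which holds a fluorophenyl sulfonyl group and a phenyl ring capped by a heptafluoroisopropyl group. C4 is bonded to a plain ring methylene instead. All of that rides on the nitrogen side.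

The neural network potential OrbMol v2 supplied the coordinates and energies. The drawing leaves several things open. Which of C1 and C4 faces O3 at each end? What happens to the shape at N6 on the way over? Does C2-N6 stretch at the top, and do the other bonds at C2 follow? How much does the crossing cost, and does the end lie level with the start?

Take O3 as your marker. In the first minimum C1 stands on the side of O3, and in the second minimum C4 does. The torsion angle O3-C2-N6-C4 moves from about 175° in the first minimum to 65° at the transition state and to about 0° in the second minimum. The dihedral angle O3-C2-N6-C1 goes from about 10° in the first minimum to -53° at the transition state and to about 180° in the second minimum. At the saddle point both groups on N6 lean toward O3, one on each face of the carbonyl plane. Only one of the two ways over the top was computed.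

Now look at the nitrogen itself. The total of the bond angles around N6 goes from 359° in the first minimum to about 330° at the saddle and to 360° in the second minimum. Then come the bonds at C2. C2-N6 moves from 1.35 Å through 1.43 Å at the saddle point to 1.35 Å. C2-O3 moves from 1.22 Å in the first minimum to 1.20 Å at the transition state and to 1.22 Å in the second minimum. C2-C5 is 1.53 Å at all three points.

Barriers start from the starting minimum, in gas-phase electronic energy, unless said otherwise. The crossing demands a barrier of 19.0 kcal/mol in electronic energy. The path began from one initial conformer. Thermal terms turn that figure into 18.9 kcal/mol as the free energy of activation at 298 K (low modes treated after Grimme). The far minimum faces 17.1 kcal/mol in electronic energy for the reverse step. The step ends 1.9 kcal/mol above its start in electronic energy. The potential approximates ωB97M-V/def2-TZVPD. The free energy of the step at 298 K comes to 1.5 kcal/mol.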